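In `C=C/[CH:1]=[N+:8](\C)[CH2-:2].CC(=O)[C:7]#[CH:4]>>C=C[C@@H:1]1[N:8](C)[CH2:2][C:7](C(C)=O)=[CH:4]1`, the bonds to be made are C1-C4 and C2-C7, and no bond drawn on the left has to break outright. As drawn, from left to right, this step is a 1,3-dipolar cycloaddition of an azomethine ylide to an alkyne. The left side holds two molecules. One is the azomethine ylide, a chain of C1, N8 and C2 with a formal positive charge on N8 and a formal negative charge on C2. C1 is double-bonded to N8 and carries a hydrogen and a vinyl group, N8 carries a methyl group, and C2 is a methylene end. The other is a terminal alkyne, with a hydrogen on C4 and an acetyl group on C7. C1-N8 drops to a single bond. C4-C7 drops to a double bond. The right side is one neutral molecule, a five-membered ring of N8, C1, C4, C7 and C2 with no formal charges. The ring's one double bond lies between C4 and C7, with a hydrogen on C4 and the acetyl group on C7. The vinyl group and a hydrogen stand on C1, a stereocentre as drawn, the methyl group stands on N8, and C2 is a ring methylene between N8 and C7. The energies are electronic, in the gas phase; by reaction energy is meant the difference between the separate, relaxed molecules of the two sides; only the level of the energy changes: the geometries are those of B3LYP-D3(BJ)/def2-SVP. This step's reaction energy reads -83.1 kcal/mol at B3LYP-D3(BJ)/def2-SVP and -88.7 kcal/mol at ωB97M-V/def2-TZVP: the reaction energy shifts by -5.6 kcal/mol. Over 482 counted steps of this class, the median shift is -3.8 kcal/mol, with eight of ten between -5.5 kcal/mol and -1.4 kcal/mol; this step, one of those counted, lies under that span. With a further step of this class in hand, its reaction energy at B3LYP-D3(BJ)/def2-SVP less 3.8 kcal/mol stands for the one at ωB97M-V/def2-TZVP, give or take 2.4 kcal/mol, as far as that span reaches from the median; such a margin covers the move from one level to the other and says nothing of the error left at the second. Applied to this step, the rule turns -83.1 kcal/mol into -86.9 kcal/mol (less 3.8 kcal/mol), against -88.7 kcal/mol at ωB97M-V/def2-TZVP; the difference, 1.8 kcal/mol, is inside the margin; a step beyond the span's end nearer the median can still lie inside the margin, which is the span's longer side.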